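What has to be made in `CO/[CH:4]=[CH:9]/[CH:3]=[CH2:2].C1CC1[CH:5]=[S:7]>>CO[C@H:4]1[CH:9]=[CH:3][CH2:2][S:7][C@H:5]1C1CC1`? Two bonds, C4-C5 and C2-S7, close a ring of six atoms. C5-S7, C4-C9 and C3-C2 each drop to a single bond, and C9-C3 rises to a double bond. The step drawn here, read from left to right, is a hetero-Diels-Alder reaction of a diene with a thiocarbonyl compound. The transition state in the calculation is endo, with the cyclopropyl group as reference. Two things have to be known: how high does that saddle point stand, and which of its possible numbers is meant by that height?

A number needs its terms fixed: unless the sentence names something else, read every energy as electronic energy at ωB97M-V/def2-TZVP on geometries from B3LYP-D3(BJ)/def2-SVP in the gas phase and every barrier as measured from the separated molecules. On those terms the calculation arrives at a barrier of 12.8 kcal/mol at ωB97M-V/def2-TZVP//B3LYP-D3(BJ)/def2-SVP in the gas phase, in electronic energy, above the separated molecules.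

Is that the whole account of the saddle point? Zero-point energy is the vibrational energy that a molecule retains even in its lowest state, and a bare electronic energy leaves it out. With that term counted, the value is a barrier of 14.5 kcal/mol at ωB97M-V/def2-TZVP//B3LYP-D3(BJ)/def2-SVP in the gas phase, in electronic energy with zero-point energy, above the separated molecules. What about enthalpy? Here the saddle point has a barrier of 13.7 kcal/mol at ωB97M-V/def2-TZVP//B3LYP-D3(BJ)/def2-SVP in the gas phase, in enthalpy, above the separated molecules. Free energy remains, and a sceptic has to ask which free energy. Taken harmonically, it stands at a barrier of 27.8 kcal/mol at ωB97M-V/def2-TZVP//B3LYP-D3(BJ)/def2-SVP in the gas phase, in free energy (harmonic, 1 atm), above the separated molecules. Does the treatment of the low modes matter? After Grimme, the calculation has a barrier of 28.4 kcal/mol at ωB97M-V/def2-TZVP//B3LYP-D3(BJ)/def2-SVP in the gas phase, in free energy (low modes after Grimme, 1 atm), above the separated molecules. And the standard state? The harmonic treatment now comes to a barrier of 25.9 kcal/mol at ωB97M-V/def2-TZVP//B3LYP-D3(BJ)/def2-SVP in the gas phase, in free energy (harmonic, 1 M), above the separated molecules. On that same state, the Grimme treatment comes to a barrier of 26.5 kcal/mol at ωB97M-V/def2-TZVP//B3LYP-D3(BJ)/def2-SVP in the gas phase, in free energy (low modes after Grimme, 1 M), above the separated molecules.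

One question is still open: what does each level of theory give for the same structures? Level after level on the same structures (the saddle point and the minima on both sides, from B3LYP-D3(BJ)/def2-SVP), the barrier in electronic energy above the separated molecules in the gas phase reads 7.1 kcal/mol at B3LYP-D3(BJ)/def2-SVP, 11.6 kcal/mol at M06-2X/def2-TZVP, 4.9 kcal/mol at PBE0-D3(BJ)/def2-SVP, 7.5 kcal/mol at PBE0-D3(BJ)/def2-TZVP and 12.8 kcal/mol at ωB97M-V/def2-TZVP. How far does each level stand from the one that made the geometries? Set against B3LYP-D3(BJ)/def2-SVP, M06-2X/def2-TZVP//B3LYP-D3(BJ)/def2-SVP raises the barrier, counted from the separated molecules, by 4.5 kcal/mol; both barriers are in electronic energy in the gas phase. A second comparison: set against B3LYP-D3(BJ)/def2-SVP, PBE0-D3(BJ)/def2-SVP//B3LYP-D3(BJ)/def2-SVP lowers the barrier, counted from the separated molecules, by 2.2 kcal/mol; both barriers are in electronic energy in the gas phase. A third comparison: set against B3LYP-D3(BJ)/def2-SVP, PBE0-D3(BJ)/def2-TZVP//B3LYP-D3(BJ)/def2-SVP moves the barrier, counted from the separated molecules, by 0.4 kcal/mol: the two values count as about the same; both barriers are in electronic energy in the gas phase.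

Where does the step lead, once the ring has closed? The step carries a -20.5 kcal/mol reaction energy at B3LYP-D3(BJ)/def2-SVP in the gas phase, in electronic energy, between the minima at the two ends of the path. It also carries a -25.6 kcal/mol reaction energy at ωB97M-V/def2-TZVP//B3LYP-D3(BJ)/def2-SVP in the gas phase, in electronic energy, between the minima at the two ends of the path.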